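`Brc1ccc(CC[S@H+:6][SiH2-:1])cc1`

Si1-H6 has to be made and S6-H6 has to be broken in the step `Brc1ccc(CC[S@H+:6][SiH2-:1])cc1>>Brc1ccc(CC[S:6][SiH3:1])cc1`. As drawn, from left to right, this step is a shift of a hydrogen from sulfur to silicon in the Lewis adduct of a silylene with a single thiol molecule, the second half of the insertion into the S-H bond, computed in the gas phase. On the left side of the drawing, S6 carries a formal positive charge and three partners: H6, Si1 and the methylene end of a two-carbon chain. Si1 carries a formal negative charge and, besides S6, two hydrogens. The chain ends at a benzene ring with a bromine atom opposite the point of attachment. On the right side, both formal charges are gone: S6 is a neutral sulfur with two partners, the chain and Si1, while Si1 holds three hydrogens, the former H6 among them. Si1 and S6 remain joined on both sides of the drawing, and the ring and its chain are drawn alike, so H6 is the one atom that changes its partner.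

The saddle point between these two structures and the minima on both sides were optimised at B3LYP-D3(BJ)/def2-SVP, and every other level here is a single point on those geometries. Three questions are open. How high is the barrier for the passage of H6 from S6 to Si1? What reaction energy belongs to the loss of the charge pair? How far do these numbers differ from one level to the next?

Unless something else is named, barriers are counted from the reactant at its lowest located minimum and given in electronic energy, in the gas phase, at B3LYP-D3(BJ)/def2-SVP. For the passage of H6, the calculation gives a barrier of 14.8 kcal/mol at B3LYP-D3(BJ)/def2-SVP in the gas phase, in electronic energy, above the reactant at its lowest located minimum. Across the whole step the computed result is a reaction energy of -45.2 kcal/mol at B3LYP-D3(BJ)/def2-SVP in the gas phase, in electronic energy, between the reactant and the product, each at its lowest located minimum. The first single point on these structures yields a barrier of 16.7 kcal/mol at PBE0-D3(BJ)/def2-TZVP//B3LYP-D3(BJ)/def2-SVP in the gas phase, in electronic energy, above the reactant at its lowest located minimum. Its counterpart for the whole step is a reaction energy of -45.0 kcal/mol at PBE0-D3(BJ)/def2-TZVP//B3LYP-D3(BJ)/def2-SVP in the gas phase, in electronic energy, between the reactant and the product, each at its lowest located minimum. In electronic energy in the gas phase, the change from B3LYP-D3(BJ)/def2-SVP to PBE0-D3(BJ)/def2-TZVP//B3LYP-D3(BJ)/def2-SVP raises the barrier, counted from the reactant at its lowest located minimum, by 1.9 kcal/mol. The second single point yields a barrier of 18.8 kcal/mol at ωB97X-D/def2-TZVP//B3LYP-D3(BJ)/def2-SVP in the gas phase, in electronic energy, above the reactant at its lowest located minimum. For the whole step it yields a reaction energy of -47.4 kcal/mol at ωB97X-D/def2-TZVP//B3LYP-D3(BJ)/def2-SVP in the gas phase, in electronic energy, between the reactant and the product, each at its lowest located minimum. In electronic energy in the gas phase, the change from B3LYP-D3(BJ)/def2-SVP to ωB97X-D/def2-TZVP//B3LYP-D3(BJ)/def2-SVP raises the barrier, counted from the reactant at its lowest located minimum, by 4.0 kcal/mol.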